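How far along its path does the saddle point of this step lie, and where does that place stand among the steps of its class?

At the reactant end of the path, before any bond has started to change, two separate molecules are present, and the whole change reads `FC(F)(F)[C:3]#[N+:7][S-:1].CC[C:6]#[C:4]C(=O)OC>>CC[c:6]1[s:1][n:7][c:3](C(F)(F)F)[c:4]1C(=O)OC`. The step drawn here, read from left to right, is a 1,3-dipolar cycloaddition of a nitrile sulfide to an alkyne.

The nitrile sulfide is a chain of three heavy atoms: C3, N7 and S1. C3 is joined to N7 by a triple bond. N7 carries a formal positive charge. S1, at the end of the chain, carries a formal negative charge and bears no further group. On C3 sits the trifluoromethyl group, so the carbon end of the chain is substituted and the sulfur end is bare. The alkyne has its triple bond between C4 and C6, and neither of these carbons bears hydrogen. C4 carries the methyl ester group through its carbonyl carbon. C6 carries the ethyl group through its methylene carbon.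

Two bonds form in the same step. C3-C4 joins the carbon end of the nitrile sulfide to the ester-bearing carbon of the alkyne, and S1-C6 joins the sulfur end to the ethyl-bearing carbon. The trifluoromethyl-bearing carbon and the ester-bearing carbon therefore become neighbours. C3-N7 is a triple bond at the reactant end and a ring bond in the product. C4-C6 is likewise a triple bond at the reactant end and a ring bond in the product. The sulfur-nitrogen bond stays in place, no bond breaks, and no atom leaves.

The product is a five-membered ring of three carbons, one nitrogen and one sulfur, drawn with no formal charges. Going round the ring from the sulfur, one meets the ethyl-bearing carbon, the ester-bearing carbon, the trifluoromethyl-bearing carbon and then the nitrogen, which closes back onto the sulfur.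

How far a bond has come means the share that it has made of its change in Wiberg bond order between the path's two ends; energies are electronic, at B3LYP-D3(BJ)/def2-SVP, in the gas phase, counted from the complex of the two partners. This step's barrier is 10.5 kcal/mol and its reaction energy -83.8 kcal/mol. The saddle point in numbers: C3-C4 2.35 Å (bond order 0.20) and S1-C6 2.80 Å (bond order 0.20). 16%: so far, on the mean, the two forming bonds have come at the saddle point; over 205 steps of the class, computed alike, the median is 18%, and the middle eight tenths run from 16% to 20%: this step lies at the lower edge of that span, within a point of its end. These steps split at their median reaction energy, -75.4 kcal/mol: the more downhill half has its saddle points at a median of 17%, the other half at 19%: in this class the bonds have come less far at the saddle points of the more downhill steps; this step is of the more downhill half. From class to class: of the 87 classes computed alike, the third whose median reaction energies are the most downhill (-107.9 kcal/mol to -31.5 kcal/mol) has its classes' saddle points at a median of 27%, the middle third 39%, the third at the uphill end (-9.5 kcal/mol to +39.7 kcal/mol) 51%; this step's class, at -75.4 kcal/mol, is of the first third; for related steps textbooks know this direction, the more downhill the earlier the saddle point, as the Hammond postulate. A next step of this step's class has 2 points to allow for around the class's median: eight of ten or more of its steps keep within that; less far the more downhill that next step is. For steps of this kind the more reliable ωB97M-V/def2-TZVP puts the reaction energy about 8 kcal/mol lower than B3LYP-D3(BJ)/def2-SVP does, which would make it about -92 kcal/mol for this step. At ωB97M-V/def2-TZVP the median reaction energy for this step's class would be about -83 kcal/mol in place of -75.4 kcal/mol.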